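On seeing `Fc1c(F)ccc(F)c1-c1[c:1](nc(Cl)n1-c1ccc(OC(F)(F)F)cc1)[Cl:3].c1n[n-:4]cc1>>FC(Oc1ccc(cc1)-n1c(n[c:1](c1-c1c(c(ccc1F)F)F)-[n:4]1nccc1)Cl)(F)F.[Cl-:3]`, the forecaster judged that C1 would be a position of limited activation.

As drawn, the step is an attack by an anionic nucleophile at a halogen-bearing aromatic carbon. The ring of the substrate is five-membered, with chlorine on C1 and a second chlorine on the ring carbon between the two nitrogens. The pyrazolide carries its negative charge on N4 as drawn. C1-N4 forms and C1-Cl3 breaks.

What should the barrier depend on? The forecaster reasoned that the ring nitrogen beside C1 would help by induction. It expected the added charge to fall mainly on the neighbouring ring carbon, and it expected some relief there from the trifluorophenyl group. The forecaster assumed that the ortho fluorine atoms would likely twist that group out of the ring plane. It thought the second chlorine and the nitrogen bearing the aryl group would also draw electron density. The forecaster argued that a five-membered azole would still hold an added pair poorly. The forecaster judged the pyrazolide to be a rather weak nucleophile, and it reasoned that the anion would lose electrostatic stabilisation on the climb. The forecaster inferred its barrier from that limited activation and that weak nucleophile.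

What should the saddle point look like? The forecaster reasoned that chloride would be a good leaving group, and it expected no long-lived addition intermediate. The forecaster pictured a tight transition state resembling an addition adduct. It expected N4 to be well bonded to C1, and it expected C1-Cl3 to be clearly stretched.

How high does the barrier lie, then? Barriers start from the complex of the two partners, in gas-phase free energy (Grimme's treatment of low modes, at 298 K and 1 atm). The neural network potential OrbMol v2 supplied the coordinates and energies. For this step the calculation shows a barrier of 23.2 kcal/mol, and the blind guess of 22.0 kcal/mol for the barrier came out 1.2 kcal/mol too low. The whole step comes with a -26.3 kcal/mol reaction energy between the minima at either end, with the products together as one complex. The barrier is counted from one conformer and arrangement of the partners, and a lower one may exist.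

Now to the new bond, C1-N4. Wiberg bond orders and charges are from GFN2-xTB. The computed structure shows C1-N4 measuring 1.87 Å in the transition structure, and the forecast of 1.85 Å for C1-N4 came out 0.02 Å too short. Beside that length stands a bond order of 0.50 for C1-N4. The picture on the other side of the step has C1-N4 at 1.40 Å at the product end of the path.

What remains is the bond that breaks, C1-Cl3. The reactant has C1-Cl3 of length 1.71 Å at the reactant end of the path. The saddle point carries a bond order of 0.92 for C1-Cl3 at the transition state. That same picture holds C1-Cl3 measuring 1.78 Å in the transition state. The guess of 2.15 Å for C1-Cl3 ended up 0.37 Å too long. The potential was built to copy ωB97M-V/def2-TZVPD. A fit to DFT on related steps lowered the energy of the saddle point by three tenths of a kcal/mol.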